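I start with what is drawn. `CC(=O)/[CH:6]=[CH:1]/[CH:5]=[CH2:4]` is a chain of four carbons with two double bonds, C6=C1 and C5=C4 in words: C6 to C1 and C5 to C4. An acetyl group stands on C6. C4 is a bare methylene end. The partner is `Clc1ccccc1[CH:8]=[O:2]`. Its C8 is double bonded to O2, carries one hydrogen, and stands on a benzene ring. The ring carbon next to that point bears a chlorine.

Now the fork. The chain has two ends and the carbonyl has two ends, which gives two pairings. The ortho pairing is drawn here: `CC(=O)/[CH:6]=[CH:1]/[CH:5]=[CH2:4].Clc1ccccc1[CH:8]=[O:2]>>CC(=O)[C@@H:6]1[CH:1]=[CH:5][CH2:4][O:2][C@@H:8]1c1ccccc1Cl`. C6-C8 forms and C4-O2 forms. The meta pairing is drawn here: `CC(=O)/[CH:6]=[CH:1]/[CH:5]=[CH2:4].Clc1ccccc1[CH:8]=[O:2]>>CC(=O)[C@@H:6]1[CH:1]=[CH:5][CH2:4][C@H:8](c2ccccc2Cl)[O:2]1`. C4-C8 forms and C6-O2 forms. Each product has a ring of six atoms with one oxygen in it. I follow the ortho drawing for the remaining bonds. C1-C5 rises to a double bond. C6-C1 drops to a single bond, C5-C4 drops to a single bond, and C8-O2 drops to a single bond. Each pairing then comes in two forms, endo and exo. That makes four paths. The two exo products are `CC(=O)[C@H]1C=CCO[C@@H]1c1ccccc1Cl` for ortho and `CC(=O)[C@H]1C=CC[C@H](c2ccccc2Cl)O1` for meta.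

From the structures alone, a forecaster made a ranking. The forecaster reasoned that the acetyl group on C6 would make C4 the most electron-deficient carbon of the chain. It reasoned that O2 would be the electron-rich end of the carbonyl and C8 the electron-poor end. The forecaster expected that O2 would go to C4 and C8 to C6. The forecaster argued that the meta pairing would force the oxygen onto the carbon carrying the acetyl group. The forecaster expected that both ortho paths would lie below both meta paths. The forecaster thought that contact between the aryl ring and the acetyl carbonyl would help the endo arrangement. The forecaster expected that endo would lie below exo within each pairing, by a margin smaller than the gap between pairings.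

Unless something else is named, barriers are counted from the separated molecules and given in electronic energy, in the gas phase, at ωB97M-V/def2-TZVP//B3LYP-D3(BJ)/def2-SVP. As for the order of the four paths, the blind forecast that the barriers would rise in the order the endo ortho path, the exo ortho path, the endo meta path and the exo meta path does not hold: in rising order of the barrier in electronic energy above the separated molecules at ωB97M-V/def2-TZVP//B3LYP-D3(BJ)/def2-SVP in the gas phase: the endo ortho path, 22.2 kcal/mol, and the endo meta path, 22.6 kcal/mol, about the same; the exo ortho path, 24.4 kcal/mol; the exo meta path, 25.5 kcal/mol.

I take the two endo paths as a pair. The barrier in electronic energy above the separated molecules at ωB97M-V/def2-TZVP//B3LYP-D3(BJ)/def2-SVP in the gas phase of the endo ortho path and that of the endo meta path lie 0.4 kcal/mol apart, which counts as about the same. The endo ortho path and the endo meta path lie too close to name a winner. Now I hold each exo path against the endo ortho path. The barrier in electronic energy above the separated molecules at ωB97M-V/def2-TZVP//B3LYP-D3(BJ)/def2-SVP in the gas phase of the endo ortho path lies 2.2 kcal/mol below that of the exo ortho path. The barrier in electronic energy above the separated molecules at ωB97M-V/def2-TZVP//B3LYP-D3(BJ)/def2-SVP in the gas phase of the exo meta path lies 3.3 kcal/mol above that of the endo ortho path.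

Next I go to the transition states themselves. Each has a ring of six reacting atoms. Bond orders are Wiberg bond orders in the IAO basis and charges are IAO charges, at B3LYP-D3(BJ)/def2-SVP. The transition state is central in all four paths. I take the ortho paths. C6-C8 stands at 37% of its change in bond order at the transition state of the endo ortho path, and C4-O2 stands at 53% of its change in bond order. C6-C8 stands at 39% of its change in bond order at the transition state of the exo ortho path, and C4-O2 stands at 48% of its change in bond order. I take the meta paths. C4-C8 stands at 52% of its change in bond order at the transition state of the endo meta path, and C6-O2 stands at 40% of its change in bond order. C4-C8 stands at 50% of its change in bond order at the transition state of the exo meta path, and C6-O2 stands at 40% of its change in bond order.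

Now the charges at the two ends of the chain. The endo ortho path shows a charge of -0.22 e on C6 at the transition state of the endo ortho path and a charge of -0.09 e on C4. The endo meta path shows a charge of -0.27 e on C4 at the transition state of the endo meta path and a charge of -0.05 e on C6.

O2 is the atom I check now. In rising order of the charge on O2 at the transition state: the endo meta path, -0.46 e, and the exo meta path, -0.45 e, about the same; the endo ortho path, -0.40 e, and the exo ortho path, -0.39 e, about the same. Does the charge on O2 go along with the barrier here?

Among the four paths, in two of the three pairs that differ in both, the lower barrier in electronic energy above the separated molecules at ωB97M-V/def2-TZVP//B3LYP-D3(BJ)/def2-SVP in the gas phase goes with the less negative charge on O2 at the transition state, in the other one with the more negative: the two do not go one way together; in two further pairs the barrier differs though that charge does not.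

Now the reaction energies. In rising order of the reaction energy in electronic energy between the separate, relaxed molecules of the two sides at ωB97M-V/def2-TZVP//B3LYP-D3(BJ)/def2-SVP in the gas phase: the exo meta path, -24.6 kcal/mol; the endo meta path, -22.9 kcal/mol, and the endo ortho path, -22.7 kcal/mol, and the exo ortho path, -22.3 kcal/mol, about the same.

One last look, at the level of the geometries. The endo paths have a barrier of 16.3 kcal/mol in electronic energy above the separated molecules at B3LYP-D3(BJ)/def2-SVP in the gas phase on the endo ortho path and a barrier of 17.8 kcal/mol in electronic energy above the separated molecules at B3LYP-D3(BJ)/def2-SVP in the gas phase on the endo meta path. The exo paths have a barrier of 19.1 kcal/mol in electronic energy above the separated molecules at B3LYP-D3(BJ)/def2-SVP in the gas phase on the exo ortho path and a barrier of 20.7 kcal/mol in electronic energy above the separated molecules at B3LYP-D3(BJ)/def2-SVP in the gas phase on the exo meta path.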